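`CC[C:6](=[O:8])[CH-:9][N+:3]#[C:1]c1ccccc1OC`

Start with the drawing, where an ethyl group sits on the carbonyl carbon C6 and an ortho-methoxyphenyl group sits on C1: `CC[C:6](=[O:8])[CH-:9][N+:3]#[C:1]c1ccccc1OC>>CC[c:6]1[o:8][c:1](-c2ccccc2OC)[n:3][cH:9]1`. As drawn, from left to right, this step is a ring closure of a C-acyl nitrile ylide to an oxazole. Left side: one open-chain molecule, the ylide. Its five reacting atoms form a chain that runs O8, C6, C9, N3, C1. C6 is double-bonded to O8. C9 carries one hydrogen and the formal negative charge. N3 carries the formal positive charge and stands in a triple bond to C1. Right side: one neutral molecule, the oxazole, an isomer of the ylide, with no formal charges drawn. Those same five atoms now make up its five-membered ring, with oxygen and nitrogen as the two heteroatoms. The one new bond is C1-O8, which joins the carbonyl oxygen to the carbon at the other end of the chain. No bond breaks as drawn. Note to self: the remaining changes are in bond type. Write the ring in alternating single and double bonds and C6-O8 drops to a single bond. In that same form, C9-C6 rises to a double bond. C1-N3 goes from triple to double. C1 is now bonded to both heteroatoms of the ring.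

The two reaction energies told here are taken between the reactant and the product, each at its lowest located minimum, as the product side's energy less the reactant side's; a single level serves throughout, B3LYP-D3(BJ)/def2-SVP in the gas phase, for geometries and harmonic frequencies too; in this class one molecule becomes another. The electronic reaction energy of this step, -37.0 kcal/mol, becomes -34.4 kcal/mol with zero-point energy: the correction amounts to +2.6 kcal/mol. Zero-point energy is what vibrations hold even at absolute zero, and the correction is its change from the reactant side to the product side; no molecule is gained or lost here, so the correction reflects stiffer or softer vibrations, not more or fewer of them. Across all classes, over 17,607 computed steps in which one molecule becomes another (none larger than 26 non-hydrogen atoms), the median correction is 0.0 kcal/mol, four in five from -0.9 kcal/mol to +1.9 kcal/mol; where no class is known, the rule by the count of molecules adds nothing to the electronic reaction energy; keep a margin of 1.9 kcal/mol. For the 54 steps counted in this class alone the correction has a median of +2.2 kcal/mol and spans +1.8 kcal/mol to +2.5 kcal/mol in four cases of five; this step lies over that range. On a further step of the class the estimate of the reaction energy with zero-point energy is its electronic reaction energy plus 2.2 kcal/mol, with a margin of 0.4 kcal/mol (how far that range reaches from its median: at least four in five of the counted steps stay within that margin); what the margin covers is the correction's spread, not the error of a reaction energy. Worked on this step, the rule by the count of molecules keeps -37.0 kcal/mol; the calculation has -34.4 kcal/mol; the two lie 2.6 kcal/mol apart, outside the count's margin of 1.9 kcal/mol. The class's rule on this step: -37.0 kcal/mol plus 2.2 kcal/mol gives -34.8 kcal/mol, which lies 0.4 kcal/mol from the computed -34.4 kcal/mol, inside the class's margin of 0.4 kcal/mol; of the two the class's rule lands nearer; since the class's margin is the longer side of the class's range, a step beyond the end nearer the median can still lie inside that margin. On the same geometries the more reliable ωB97M-V/def2-TZVP gives this step an electronic reaction energy of -45.2 kcal/mol.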